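For the step `CC(=O)Oc1ccc(-[c:9]2[n:4][n:1][n:2](C)[n:8]2)cc1>>CC(=O)Oc1ccc([C:9]#[N+:8][N-:2]C)cc1.[N:4]#[N:1]`, which bonds are made and broken, what sits at the reacting atoms, and how far apart do the computed barriers of the step stand?

C9-N4 and N2-N1 have to break, and no bond between two separate atoms is made; C9-N8 and N1-N4 are kept and gain bond order. The step drawn here, read from left to right, is a loss of dinitrogen from a 2,5-disubstituted tetrazole to a nitrile imine.

The reactant `CC(=O)Oc1ccc(-[c:9]2[n:4][n:1][n:2](C)[n:8]2)cc1` contains a five-membered ring of one carbon and four nitrogens. Going round the ring, the atoms are C9, N4, N1, N2 and N8, and N8 closes back onto C9. C9, the only carbon of this ring, bears a benzene ring. The para position of that benzene ring carries an acetate ester, attached through its single-bonded oxygen. N2 bears a methyl group, while N4, N1 and N8 bear no substituent. The two bonds that break lie on either side of the adjacent pair N4 and N1, and this pair leaves the ring as one unit. It departs as `[N:4]#[N:1]`, in which N1-N4 is a triple bond.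

What remains is the open chain `C[N-:2][N+:8]#[C:9]c1ccc(OC(C)=O)cc1`. C9-N8 is a triple bond in it, N8 carries a formal positive charge, and N2 carries a formal negative charge. C9 still bears the benzene ring and N2 still bears the methyl group. The benzene ring and the ester group take part in none of the bond changes.

Counted from the minimum at the reactant end of the path: electronic energies, gas phase, geometries from B3LYP-D3(BJ)/def2-SVP throughout. +1.2 kcal/mol: by so much this step's barrier moves from M06-2X/def2-TZVP, 51.0 kcal/mol, to ωB97M-V/def2-TZVP, 52.2 kcal/mol. The class's own record, 55 steps computed alike: a median move of +1.3 kcal/mol, eight of ten from +1.0 kcal/mol to +1.5 kcal/mol: this step lies inside that span. Add the class's median to a barrier at M06-2X/def2-TZVP: in eight of ten or more of these steps the sum lay within 0.3 kcal/mol of the barrier at ωB97M-V/def2-TZVP; on a next step of the class allow for as much. For this step too the sum came within the allowance: 52.3 kcal/mol, 0.1 kcal/mol from its barrier at ωB97M-V/def2-TZVP; taken as it is, the barrier at M06-2X/def2-TZVP misses that at ωB97M-V/def2-TZVP by 1.2 kcal/mol; this step is itself among the 55 steps counted.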